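`[RhH2+:3]<-1<-2(<-[P:4](c3ccccc3)(CCC[P:6]2(c2ccccc2)c2ccccc2)c2ccccc2)(<-[OH]C)<-[CH2:5]=[CH:2]1[C@@H](C1C(C=C(OC)C(C=1)=O)=O)c1ccccc1`

H3, a further hydrogen and the alkene carbons C2 and C5 sit next to Rh3 in the step `[RhH2+:3]<-1<-2(<-[P:4](c3ccccc3)(CCC[P:6]2(c2ccccc2)c2ccccc2)c2ccccc2)(<-[OH]C)<-[CH2:5]=[CH:2]1[C@@H](C1C(C=C(OC)C(C=1)=O)=O)c1ccccc1>>[RhH+:3]<-1(<-[P:6](c2ccccc2)(CCC[P:4]1(c1ccccc1)c1ccccc1)c1ccccc1)(<-[OH]C)[C@@H:2]([C@H](c1ccccc1)C1=CC(C(=CC1=O)OC)=O)[CH3:5]`. The step is a hydride shift from a cationic rhodium dihydride to the end carbon of a bound alkene. C5 carries a pair of hydrogens, while C2 bears a single hydrogen and a carbon with a phenyl ring and a quinone ring that holds a methoxy group. Both geometries and energies are those of a neural network potential, OrbMol v2. The ligands on Rh3 at the start include bis(diphenylphosphino)propane and methanol; arrows mark ligand atoms that lend electrons to the metal, and arrows from neighbouring carbons stand for one side-on hold. The chain between P4 and P6 completes a ring through Rh3, and each phosphorus holds a pair of phenyl rings. The system carries one positive charge overall, and no counterion was included. Only H3 travels, and the remaining hydride stays on Rh3 throughout. C5-H3 forms while Rh3-H3 and Rh3-C5 turn into an agostic contact. In the final drawing C2 is bonded to Rh3 and C5 has become a methyl group.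

The drawing leaves several matters open. Must the alkene turn before H3 can reach C5? The alkene starts lined up with the bond from Rh3 to H3, so no turn is in the barrier. Does Rh3 lose all contact with the new methyl group? At the end H3 and C5 are held by Rh3 in an agostic contact, which the drawing leaves out. How far do the metal contacts stretch on the way, and does the alkene bond loosen? Rh3-H3 runs from 1.57 Å through 1.61 Å in the transition structure to 1.85 Å. Rh3-C5 is 2.27 Å at the start, 2.23 Å at the transition state and 2.31 Å at the end. At the start C2-C5 is 1.37 Å, at the transition state 1.42 Å, at the end 1.50 Å, and the angle Rh3-H3-C5 is 72° at the start, about 90° in the transition structure and 97° at the end. Do the phosphorus contacts change as well? At the start Rh3-P4 is 2.39 Å, at the saddle point 2.35 Å, at the end 2.25 Å. Rh3-P6 reads 2.32 Å in the transition state, against 2.28 Å at the start and 2.37 Å at the end. At the saddle point Rh3-C2 is 2.15 Å, at the end 2.06 Å. At the end C5-H3 comes to 1.18 Å; the saddle-point length of C5-H3 is left out, as the method fixes it less well.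

How much energy does the step cost, and where does it finish? OrbMol v2 was fitted to ωB97M-V/def2-TZVPD, and a small network trained at that level on similar steps corrected the electronic energies. The electronic energies hold no zero-point energy, and a hydrogen moves in this step. Numbers mean gas-phase electronic energy, counted from the starting minimum. The path crosses a saddle point 7.8 kcal/mol above the start. A single starting conformer underlies the barrier. Counted from the start, the final form is 1.6 kcal/mol higher, which leaves a return barrier of 6.2 kcal/mol. Forms with the ligands rearranged were not computed. This is one step of the cycle, from a complex treated as already formed.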